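Start with the groups on the reacting atoms, as drawn here: `C=CC[N+:3](=[CH2:1])[O-:6].C[C:7](C(F)(F)F)=[CH2:4]>>C=CC[N:3]1[CH2:1][C@:7](C)(C(F)(F)F)[CH2:4][O:6]1`. As drawn, from left to right, this step is a 1,3-dipolar cycloaddition of a nitrone to an alkene.

The nitrone, `C=CC[N+:3](=[CH2:1])[O-:6]`, reacts through the three atoms C1, N3 and O6. C1 is a methylene end with two hydrogens and a double bond to N3. N3 carries the formal positive charge and an allyl group, and O6, bonded to N3 alone, carries the formal negative charge. The alkene, `[CH2:4]=[C:7](C)C(F)(F)F`, reacts through its double bond C7-C4. C4 is a methylene end with two hydrogens, and C7 carries a methyl group and a trifluoromethyl group and has no hydrogen. Two bonds form: C1-C7 joins the nitrone's carbon to the substituted alkene carbon, and O6-C4 joins its oxygen to the alkene's methylene end. C1-N3 drops to a single bond, and C7-C4 drops to a single bond. The product, `C=CC[N:3]1[CH2:1][C@:7](C)(C(F)(F)F)[CH2:4][O:6]1`, has a five-membered ring of N3, C1, C7, C4 and O6 and carries no formal charges. C7 is drawn with one defined configuration.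

No structure was relaxed in a solvent model: each such model acts on the gas-phase geometries as they are; all barriers rest on electronic energies from B3LYP-D3(BJ)/def2-SVP; a barrier is counted from the separated molecules. The path computed for this step runs through the endo saddle point, though the exo one is lower in energy. Endo and exo go by the alkene's methyl group here, and not by its trifluoromethyl group. For this step the calculation gives a barrier of 7.0 kcal/mol in the gas phase and of 8.5 kcal/mol in a conductor-like polarizable continuum model of toluene: a change of +1.5 kcal/mol. With 489 steps of this class counted, the barrier shifts by a median of +1.6 kcal/mol, in eight of ten steps by +0.9 kcal/mol to +2.4 kcal/mol; this step is one of the counted; it lies within that span. With a further step of the class in view, the class's rule gives that step's barrier in the conductor-like model of toluene as the one in the gas phase plus 1.6 kcal/mol; the margin on that is 0.8 kcal/mol, the span's greatest distance from the median; that margin is on the change of medium alone. Worked through for this step, 7.0 kcal/mol plus 1.6 kcal/mol equals 8.6 kcal/mol; in the conductor-like model of toluene the calculation finds 8.5 kcal/mol, so that 0.1 kcal/mol lies between the two, inside the margin; with nothing added the gap would be 1.5 kcal/mol.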